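Problem as set: the single molecule `[H]/N=C(/NC=C)C(C)(C)N` falls apart into three closed-shell molecules, written with labels as `[H]/N=[C:7](/[NH:5][CH:9]=C)[C:3](C)(N)[CH3:1]>>C[C:3](N)=[CH2:1].C=[CH2:9].N=[C:7]=[NH:5]`. How high is the barrier of this step, and what is its reaction energy? On the convention wanted: what follows is electronic energy at B3LYP-D3/TZVP in the gas phase wherever nothing else is named, with each barrier counted from the reactant as the data set optimised it on its own. The RGD1 data set gives the energies, at B3LYP-D3/TZVP; ours, on the set's geometries, are the bond orders and charges, at B3LYP-D3(BJ)/def2-SVP; the set assigned the saddle point to this reaction with a trained classifier, and it reports no path followed from it at a DFT level.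

Solution, beginning with the drawn structures. The reactant is an amidine whose carbon C7 carries three things: an imine nitrogen, the nitrogen N5, and the quaternary carbon C3. N5 bears a vinyl group through C9. C3 bears an amino group and two methyl groups, one of which is C1 with its hydrogen H1. On the product side stand an enamine `C=C(C)N`, ethene `C=C` and the cumulene `N=C=N`.

Which bonds change? C9-H1 forms. C1-H1 breaks, C3-C7 breaks, and N5-C9 breaks. C3-C1 rises to a double bond, and N5-C7 rises to a double bond. So three sigma bonds are lost against one made, with two new pi bonds in return. The reacting atoms H1, C1, C3, C7, N5 and C9 close a ring of six atoms at the saddle point.

What would one say about the height without a computer? The forecaster pictured six electrons circling in that ring and thought of the step as an allowed hydrogen transfer of the retro-ene kind with one extra sigma cleavage. It reasoned that the amino group on C3 would ease the loss of C3-C7 and that the amidine unit would take up the electrons. The forecaster judged hydrogen transfer between two carbons to be costly, so it expected a barrier somewhat above that of a plain retro-ene step.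

For this case the calculation gives a barrier in electronic energy at B3LYP-D3/TZVP in the gas phase (above the reactant as the data set optimised it on its own) that comes to 113.1 kcal/mol. On the height: the blind forecast of 46.0 kcal/mol for the barrier in electronic energy at B3LYP-D3/TZVP in the gas phase (above the reactant as the data set optimised it on its own) came out 67.1 kcal/mol too low. Note to self: that gap is the thing to remember about this entry.

The energy balance between the two sides comes out as a 37.7 kcal/mol reaction energy in electronic energy at B3LYP-D3/TZVP in the gas phase (between the molecules of the two sides, each as the data set optimised it on its own). For the way back, three molecules meeting in one step, the calculation gives a reverse barrier in electronic energy at B3LYP-D3/TZVP in the gas phase (above the separate products, each as the data set optimised it on its own) that comes to 75.4 kcal/mol.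

Next question: what does the saddle point look like? The forecaster expected the hydrogen to sit roughly in the middle between its two carbons. It also expected N5-C9 to be only partly broken.

The geometry has lengths of 1.22 Å for C9-H1 and 1.45 Å for C1-H1 and 2.17 Å for C3-C7 and 1.85 Å for N5-C9 at the transition state. On the hydrogen's two contacts: C9-H1 at the transition state, 1.22 Å, is shorter than C1-H1, 1.45 Å. On the bond that gives up the hydrogen: the blind forecast of 1.38 Å for C1-H1 at the transition state came out 0.07 Å too short, which counts as a hit. On the bond that releases ethene: the forecast of 1.95 Å for N5-C9 came out 0.10 Å too long, which counts as a hit.

How far has each bond changed? A definition is needed here: by bond order is meant the Wiberg bond order in the IAO basis, by charge the IAO charge, at B3LYP-D3(BJ)/def2-SVP on the data set's geometries. For the hydrogen transfer, C9-H1 has made 62% of its change in bond order at the transition state, and C1-H1 has made 64% of its change in bond order. For the two heavy-atom cleavages, C3-C7 has made 61% of its change in bond order, and N5-C9 has made 51% of its change in bond order. Over the set, on average the four forming and breaking bonds stand at 60% of their change in bond order, and the transition state is central. The two bonds that turn into double bonds show a bond order of 1.34 for C3-C1 at the transition state and a bond order of 1.51 for N5-C7.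

Where does the charge sit in the ring? The calculation puts -0.32 e on C1, 0.15 e on H1 and -0.13 e on C9. Around the amidine carbon it gives 0.23 e on C7 and -0.39 e on N5.

The answer: a barrier of 113.1 kcal/mol in electronic energy at B3LYP-D3/TZVP in the gas phase (above the reactant as the data set optimised it on its own); a reaction energy of 37.7 kcal/mol in electronic energy at B3LYP-D3/TZVP in the gas phase (between the molecules of the two sides, each as the data set optimised it on its own).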